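`Cl[C:9]#[N+:5][O-:4].CN(C)C(=O)[C:3]#[N:7]`

The question is which bonds this step between a chlorine-bearing nitrile oxide and a nitrile makes and loses, and how the step stands in its class. Chlorine sits on C9, the carbon of the nitrile oxide, whose neighbour N5 carries the formal positive charge; O4, bonded to N5, carries the formal negative charge. On the other molecule, C3 bears the carbonyl carbon of a dimethylamide group, and N7, at the other end of the triple bond, bears no substituent. The reaction as drawn is `Cl[C:9]#[N+:5][O-:4].CN(C)C(=O)[C:3]#[N:7]>>CN(C)C(=O)[c:3]1[o:4][n:5][c:9](Cl)[n:7]1`. As drawn, from left to right, this step is a 1,3-dipolar cycloaddition of a nitrile oxide to a nitrile.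

The left side holds two molecules, the nitrile oxide `[O-:4][N+:5]#[C:9]Cl` and the nitrile `CN(C)C(=O)[C:3]#[N:7]`. The right side holds one, `CN(C)C(=O)[c:3]1[n:7][c:9](Cl)[n:5][o:4]1`, a five-membered ring of two carbons, two nitrogens and one oxygen. C9-N7 is a new bond, joining the carbon of the nitrile oxide to the nitrogen of the nitrile. O4-C3 is a new bond, joining the oxygen of the nitrile oxide to the carbon of the nitrile. No bond between labelled atoms is gone as drawn: C9-N5 and N7-C3 are triple on the left and ring bonds on the right. The formal charges on N5 and O4 are absent on the right.

Electronic energies in the gas phase are used throughout; by reaction energy is meant the difference between the separate, relaxed molecules of the two sides; one set of geometries, optimised at B3LYP-D3(BJ)/def2-SVP, serves both levels. At B3LYP/def2-SVP this step's reaction energy is -57.6 kcal/mol; at B3LYP-D3(BJ)/def2-SVP it is -61.9 kcal/mol: the reaction energy shifts by -4.3 kcal/mol. Over 66 counted steps of this class, the median shift is -4.4 kcal/mol, with eight of ten between -5.0 kcal/mol and -3.7 kcal/mol; this step, one of those counted, lies inside that span. On a further step of the class, the reaction energy at B3LYP-D3(BJ)/def2-SVP is estimated as the one at B3LYP/def2-SVP less 4.4 kcal/mol, give or take 0.7 kcal/mol, that span's farthest reach from its median; what the margin covers is the shift's spread among the counted steps, not the error of either level. Worked on this step, -57.6 kcal/mol less 4.4 kcal/mol makes -62.0 kcal/mol; the value computed at B3LYP-D3(BJ)/def2-SVP is -61.9 kcal/mol; the difference, 0.1 kcal/mol, is inside the margin.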